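`[CuH:1]<-1<-2(<-[P:3](C)(C)c3ccccc3[P]2(C)C)<-[C:2](c2cc(CN[C@@H]3C[C@H]4C[C@@H]([C@H]3C)C4(C)C)sc2)(C)=[CH2:4]1`

Our organic partner is an alkene, held side-on on Cu1 through C2 and C4: `[CuH:1]<-1<-2(<-[P:3](C)(C)c3ccccc3[P]2(C)C)<-[C:2](c2cc(CN[C@@H]3C[C@H]4C[C@@H]([C@H]3C)C4(C)C)sc2)(C)=[CH2:4]1>>[Cu:1]<-1([C:2](c2cc(sc2)CN[C@@H]2C[C@H]3C[C@H](C3(C)C)[C@H]2C)(C)[CH3:4])<-[P](C)(c2ccccc2[P:3]1(C)C)C`. C2 carries a methyl group and a sulfur-containing aromatic ring, whose aminomethyl arm ends in a bridged bicyclic hydrocarbon, and C4 is the terminal methylene carbon. Neither the sulfur nor the amine nitrogen is bound to Cu1 in the drawing. At the start Cu1 carries bis(dimethylphosphino)benzene. Both phosphorus atoms of this chelate, P3 among them, are bound to the metal, and each carries methyl groups. H1 sits on Cu1 as a hydride. As drawn, the step is an insertion of an alkene into a copper-hydrogen bond that leaves copper on the inner carbon. As the drawing has it, C4-H1 forms, and Cu1-H1 and Cu1-C4 break, and C4 ends as a methyl group. This is a single step of the cycle, from a complex treated as formed.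

Now we put our questions on the board. Which alkene carbon receives H1, and which one keeps Cu1? The direction of addition was set by the drawing and not found by the calculation, and the direction with Cu1 on C4 is not covered here. Does the hydride reach for some other group of the molecule before the alkene? Whether the hydride would take another group of the molecule first was not examined. A neural network potential named OrbMol v2 yielded energies and geometries; OrbMol v2 approximates ωB97M-V/def2-TZVPD, and a small network taught at that level on similar steps corrected both geometries and energies. On which spin surface do we work? The complex was treated as a singlet throughout.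

We begin the walk with the moving hydrogen. In the first minimum Cu1-H1 is 1.59 Å, at the transition state 1.61 Å. C4-H1 is 1.62 Å at the saddle and 1.09 Å in the second minimum. Next we follow the alkene carbons. Cu1-C4 passes from 2.17 Å through 2.10 Å at the saddle to 2.89 Å. C2-C4 runs from 1.36 Å through 1.43 Å at the saddle to 1.53 Å. The remaining bonds to the metal complete the picture: in the second minimum Cu1-C2 comes to 2.01 Å, and Cu1-P3 is 2.25 Å at the transition state and 2.34 Å in the second minimum.

We turn to the energies. The measure is gas-phase electronic energy, from the first minimum. The path from the first minimum to the transition state costs an activation barrier of 11.2 kcal/mol. The barrier rests on one starting conformer. The step ends 13.2 kcal/mol below its start. The same profile gives an activation barrier of 24.4 kcal/mol for the way back. Zero-point energy is missing from the electronic energies, while a hydrogen moves in this step.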